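`N#Cc1ccc([C:5]2=[CH:6][CH2:4][CH:7]=[CH:8][CH2:10]2)cc1`

A phenyl ring with a cyano group in the para position sits on C5 of a six-membered carbon ring: `N#Cc1ccc([C:5]2=[CH:6][CH2:4][CH:7]=[CH:8][CH2:10]2)cc1>>N#Cc1ccc(-[c:5]2[cH:6][cH:4][cH:7][cH:8][cH:10]2)cc1.[H][H]`. As drawn, from left to right, this step is a loss of dihydrogen from a cyclohexa-1,4-diene to an arene.

The six-membered ring of the reactant holds two double bonds, C6-C5 and C8-C7, and two methylene carbons, C4 and C10, which are para to one another. C4 stands between C6 and C7 and carries two hydrogens, one of them H4. C10 stands between C5 and C8 and also carries two hydrogens, one of them H10. Each methylene carbon therefore has a carbon of each double bond as a ring neighbour. C10 is bonded directly to C5, the ring carbon with the aryl group, and C4 is separated from C5 by C6. C5 has no hydrogen, while C6, C7 and C8 carry one hydrogen each. The aryl group is the one substituent on this ring, and its cyano group stands on the outer phenyl ring, away from the reacting atoms.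

Two bonds break in this step, H4-C4 and C10-H10, and one bond forms, H4-H10, which gives the dihydrogen molecule `[H][H]`. The ring bonds C4-C6, C4-C7, C5-C10 and C10-C8, all single in the reactant, gain double-bond character. New in `N#Cc1ccc(-[c:5]2[cH:6][cH:4][cH:7][cH:8][cH:10]2)cc1` is a benzene ring, linked through C5 to the cyanophenyl ring, and C4 and C10 now bear one hydrogen each.

On geometries from B3LYP-D3(BJ)/def2-SVP throughout: electronic energies in the gas phase, with barriers from the reactant at its lowest located minimum. From B3LYP/def2-SVP to B3LYP-D3(BJ)/def2-SVP this step's barrier goes from 48.5 kcal/mol to 46.3 kcal/mol: by -2.2 kcal/mol. Eight of ten of the 73 steps of its class computed alike show a move between -2.5 kcal/mol and -1.8 kcal/mol, with a median of -2.3 kcal/mol: this step lies inside that span. A next step of this class computed alike: its barrier at B3LYP/def2-SVP plus the class's median, give or take 0.5 kcal/mol, is what to expect at B3LYP-D3(BJ)/def2-SVP: it held in eight of ten or more of these steps. This step's own sum, 46.2 kcal/mol, misses its barrier at B3LYP-D3(BJ)/def2-SVP by 0.1 kcal/mol: within the allowance.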